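How high is the barrier for this step, and what does its transition state look like?

A forecaster tried to answer that blind, so let us begin with what it could see and what it could not. It saw the structures, the bonds that change, the level, the medium and what was asked. It saw no number of the calculation. You and I can stand in the same place and start from the drawing.

The step as drawn is `C[C:8](=[O:7])[SiH2:6]C1CC1>>C[C:8][O:7][SiH2:6]C1CC1`. As drawn, from left to right, this step is a 1,2-shift of silicon from carbon to oxygen in an acylsilane.

On the left, C8 carries a methyl group, a double bond to O7 and a single bond to Si6. Si6 carries two hydrogens and a cyclopropyl group, a ring of three carbons. On the right, Si6 sits on O7, and C8 keeps two bonds, one to its methyl carbon and one to O7. So Si6-C8 breaks, Si6-O7 forms, and C8-O7 drops to a single bond. All of that can be read off the drawing, but what it costs cannot.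

Here is how the forecaster went on from there. The forecaster pictured a three-membered arrangement at the transition state with Si6 bridging C8 and O7. It reasoned that silicon would accept a fifth partner readily. It reasoned that the lone pair on O7 would be well placed to attack Si6 as Si6-C8 stretched. The forecaster thought the product would lie above the reactant because a strong carbon-oxygen double bond would be lost and a divalent carbon would be left behind. The forecaster judged that the strong new silicon-oxygen bond would pay this back only in part. It reasoned that a step going uphill in this way should have a transition state resembling the product. Si6-C8 should then be strongly stretched at that point. Si6-O7 should be close to a normal single bond there, though somewhat longer. The forecaster concluded that the transition state would be late. The forecaster guessed a figure for the barrier in free energy from the same picture.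

Now we go to the calculation, one item at a time, and we begin with the distances. Take the bond to carbon: the optimised structures have Si6-C8 at 1.95 Å at the reactant end of the path and Si6-C8 at 2.07 Å at the transition state. The forecast of 2.30 Å for Si6-C8 was 0.23 Å too long.

The new bond to oxygen is the other distance to read: the calculation has Si6-O7 at 1.74 Å at the product end of the path and Si6-O7 at 1.83 Å at the transition state. The forecast of 1.95 Å for Si6-O7 was 0.12 Å too long, which counts as a hit.

Distances alone leave open how far the bonding has gone, so we need a second measure. Bond orders are Wiberg bond orders in the IAO basis and charges are IAO charges, at B3LYP-D3(BJ)/def2-SVP. Around silicon the calculation finds Si6-O7 with a bond order of 0.46 at the transition state and Si6-C8 with a bond order of 0.44. Between carbon and oxygen there remains C8-O7 with a bond order of 1.58.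

Next, look at the charges, each atom at two places on the path. Silicon carries 0.71 e on Si6 at the reactant end of the path and 0.95 e on Si6 at the transition state. The carbon in the middle of the shift has 0.15 e on C8 at the reactant end of the path and 0.06 e on C8 at the transition state. Oxygen has -0.38 e on O7 at the reactant end of the path and -0.45 e on O7 at the transition state.

Where on the path does the saddle point stand, then? Si6-O7 has made 67% of its change in bond order, and Si6-C8 has made 53% of its change in bond order. The two forming and breaking bonds have made 60% of their change in bond order on average. Along the path the bonds change in one stage. The blind forecast that the transition state would be late does not hold: the saddle point is central.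

That leaves your first question, the energies. Unless something else is named, an energy here is a free energy (low modes after Grimme, 1 atm) at ωB97M-V/def2-TZVP on geometries from B3LYP-D3(BJ)/def2-SVP in the gas phase, and a barrier is counted from the reactant at its lowest located minimum. For the step as a whole, the calculation has a reaction energy in free energy (low modes after Grimme, 1 atm) between the separate, relaxed molecules of the two sides at ωB97M-V/def2-TZVP//B3LYP-D3(BJ)/def2-SVP in the gas phase that comes to 25.1 kcal/mol.

Two checks on the medium come next. Going from the gas phase to the SMD (solvation model based on density) continuum model of acetonitrile at B3LYP-D3(BJ)/def2-SVP, in electronic energy, moves the barrier, counted from the reactant at its lowest located minimum, by 0.2 kcal/mol, which counts as about the same. Going from the gas phase to the SMD (solvation model based on density) continuum model of toluene at B3LYP-D3(BJ)/def2-SVP, in electronic energy, moves the barrier, counted from the reactant at its lowest located minimum, by 0.2 kcal/mol, which counts as about the same.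

Now the height of the barrier itself, across the functionals. With the saddle point and the minima on both sides kept as optimised at B3LYP-D3(BJ)/def2-SVP, the barrier in free energy (low modes after Grimme, 1 atm) above the reactant at its lowest located minimum in the gas phase comes to 35.6 kcal/mol at B3LYP-D3(BJ)/def2-SVP, 33.4 kcal/mol at B3LYP-D3(BJ)/6-31G(d), 28.2 kcal/mol at M06-2X/def2-TZVP, 31.1 kcal/mol at ωB97X-D/def2-TZVP and 27.9 kcal/mol at ωB97M-V/def2-TZVP. The blind forecast of 29.0 kcal/mol for the barrier in free energy (low modes after Grimme, 1 atm) above the reactant at its lowest located minimum at ωB97M-V/def2-TZVP//B3LYP-D3(BJ)/def2-SVP in the gas phase was 1.1 kcal/mol too high, which counts as a hit.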